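`N[C:8]#[C:9][CH3:6].C[C:7]#[C:3]N`

Let us start with what the forecaster could see, and what not. It saw the two drawn molecules, the product, the list of bonds that change, and the question. It saw no energy, no length, no bond order.

We can read the same structures off the board. Partner A is `CC#CN`, which bears H6, C6, C8 and C9, and partner B is `CC#CN`, which bears C3 and C7. The two molecules have the same constitution, and only their roles differ. In partner A the methyl carbon C6 carries H6 and sits on C9, and C9 is triply bonded to C8, which bears the amino group. In partner B the carbon C3 bears the amino group and C7 bears the methyl group. The product is `[CH2:6]=[C:9]=[C:8](N)/[C:3](N)=[CH:7]/C`. To get there, C3-C8 forms, C7-H6 forms, and C6-H6 breaks. Counting round through H6, C6, C9, C8, C3 and C7, we have a ring of six reacting atoms.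

Now the reasoning of the forecaster. The forecaster pictured a single cyclic passage in which the hydrogen and the new carbon-carbon bond would be handled within that ring. The forecaster reasoned that an amino group pushes electron density toward the alkyne carbon remote from nitrogen. It reasoned that joining the two nitrogen-bearing carbons would therefore be a mismatch. In the forecaster's view both partners would act as donors, so it expected no help from charge transfer at the saddle point. The forecaster argued that a linear triple bond would have to bend and that a cumulated pair of double bonds would have to be built. From these points the forecaster inferred where the barrier should lie. For the geometry, the forecaster assumed that the bond changes in such a ring would run evenly. It expected the hydrogen to be caught in the middle of its transfer, and it expected the carbon-carbon contact to be still long. The transition state was expected to be central.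

So what does the saddle point look like? The calculation gives 1.48 Å for C7-H6 and 2.20 Å for C3-C8 and 1.25 Å for C6-H6 at the transition state. For reference, the path starts with C6-H6 at 1.10 Å at the reactant end of the path, and it finishes with C3-C8 at 1.49 Å at the product end of the path.

How far have the bonds changed? A word on definitions: the charges are IAO charges and the bond orders are of Wiberg's kind, in the IAO basis, at B3LYP-D3(BJ)/def2-SVP. On that scale, C6-H6 has covered 37% of the way to its product bond order at the transition state, and C3-C8 has covered 32% of the way to its product bond order. For the hydrogen's new bond, C7-H6 has covered 34% of the way to its product bond order. Across the set, the three forming and breaking bonds have made 34% of their change in bond order on average. The calculation also gives a synchronicity of 0.96 at the transition state, and along the path the bonds change in one stage.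

What about charge moving between the partners? The calculation says that partner A has given up 0.09 e of charge at the transition state. On the orbital side, the gap from the HOMO of partner A to the LUMO of partner B at B3LYP-D3(BJ)/def2-SVP, 6.9 eV, and the gap from the HOMO of partner B to the LUMO of partner A at B3LYP-D3(BJ)/def2-SVP, 6.9 eV, are about the same.

Now we need an energy, and the convention comes with it: what follows is electronic energy at ωB97M-V/def2-TZVP on geometries from B3LYP-D3(BJ)/def2-SVP in the gas phase wherever nothing else is named, with each barrier counted from the separated molecules. The calculation gives a barrier of 35.7 kcal/mol in electronic energy above the separated molecules at ωB97M-V/def2-TZVP//B3LYP-D3(BJ)/def2-SVP in the gas phase. We can also ask where the cost sits, at the level of the geometries: the 27.6 kcal/mol of electronic energy to distort partner A, the 19.9 kcal/mol of electronic energy to distort partner B and the electronic interaction energy of -20.7 kcal/mol between them add up to the barrier of 26.8 kcal/mol in electronic energy above the separated molecules at B3LYP-D3(BJ)/def2-SVP in the gas phase. Between the two molecules, the electronic distortion energy of partner B at B3LYP-D3(BJ)/def2-SVP in the gas phase, 19.9 kcal/mol, is smaller than that of partner A, 27.6 kcal/mol.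

That leaves the verdicts, item by item. On the barrier: the blind forecast of 37.0 kcal/mol for the barrier in electronic energy above the separated molecules at ωB97M-V/def2-TZVP//B3LYP-D3(BJ)/def2-SVP in the gas phase came out 1.3 kcal/mol too high, which counts as a hit. On the carbon-carbon distance: the blind forecast of 2.15 Å for C3-C8 at the transition state came out 0.05 Å too short, which counts as a hit. On the stretched bond to hydrogen: the forecast of 1.35 Å for C6-H6 came out 0.10 Å too long, which counts as a hit. On the position along the path: the blind forecast that the transition state would be central does not hold: this is an early transition state.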